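On both sides of this step the same atoms stay joined, and the ring carbon bearing the aryloxy arm keeps its configuration. The molecule is `[N:7]1([C:1](=[O:2])[c:4]2onc[cH:3]2)[CH2:5]CC[C@H](Oc2cccc(c2)NC(=O)c2cc(C(F)(F)F)ccc2)[CH2:6]1`. No bond forms or breaks: this is a rotation around the bond from carbon to nitrogen in a tertiary amide. The bond in question is C1-N7: N7 belongs to a piperidine ring and stands between C5 and C6, while C1 carries O2 and, through C4, an isoxazole ring. The coordinates and energies rest on OrbMol v2, which is a neural network potential. The flanks of the amide differ: C6 neighbours the ring carbon that holds the aryloxy arm, and C5 neighbours a ring methylene. From that arm an oxygen leads to a benzene ring, whose anilide nitrogen connects to a benzoyl group bearing trifluoromethyl.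

The drawing leaves several matters open. Which ring carbon faces O2 before and after the turn? Does N7 keep its shape on the way over, or does it fold? What becomes of C1-N7 at the top, and does the isoxazole ring stay still meanwhile?

In the starting form C6 stands on the side of O2, and in the final form C5 does. The course of the turn can be followed through the torsions. The torsion angle O2-C1-N7-C5 is about 160° in the starting form, 61° at the top of the barrier and about 10° in the final form, and the torsion angle O2-C1-N7-C6 runs from about -5° through -63° at the top of the barrier to about -165°. At the top of the barrier both groups on N7 lean toward O2, one on each face of the carbonyl plane. The sum of the three bond angles at N7 reads about 330° at the top of the barrier, against 359° in the starting form and 360° in the final form. C1-N7 is 1.36 Å in the starting form, 1.43 Å at the top of the barrier and 1.35 Å in the final form. The group joined through C1-C4 turns as well: at the top of the barrier the departure from flat about C1-C4 comes to about 0°; it is about 30° in the starting form and about 35° in the final form. At the top of the barrier C1-C4 reads 1.48 Å; it is 1.50 Å in the starting form and 1.50 Å in the final form. OrbMol v2 approximates ωB97M-V in def2-TZVPD. The energies below belong to this single path over its saddle point. The measure is gas-phase electronic energy, from the starting minimum, save where noted. The passage costs a 14.3 kcal/mol barrier in electronic energy, and the thermal treatment gives 14.3 kcal/mol as the free energy of activation at 298 K and one atmosphere (low modes treated after Grimme). The path began from a single initial conformer. The end minus the start comes to 0.2 kcal/mol in electronic energy, and the two count as level, and the free energy of the step at 298 K comes to 0.3 kcal/mol. Only one of the two paths over the top was calculated.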